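What is the barrier of this step, from where is it counted, and what does the level of theory do to the number? As drawn, the step is `O=C(C(F)(F)F)[C:13]1=[CH:7][CH2:10][CH2:9][CH:8]=[CH:6]1.[CH2:12]=[CH2:2]>>O=C(C(F)(F)F)[c:13]1[cH:7][cH:10][cH:9][cH:8][cH:6]1.[CH3:12][CH3:2]`. The trifluoroacetyl group sits on C13, a ring carbon that carries no hydrogen and is joined to C7 and C6. The six-membered ring holds two double bonds, C13=C7 and C8=C6, and two neighbouring methylene carbons, C10 and C9. C10 is bonded to C7, and C9 is bonded to C8. The other partner is ethene, with C12 and C2 as its two ends. The hydrogens to follow are H10 on C10 and H9 on C9. H10-C10 and C9-H9 break, while H10-C12 and H9-C2 form. C12-C2 drops to a single bond, and the ring ends as the benzene ring of the product.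

As drawn, from left to right, this step is a transfer of two hydrogens from a dihydroarene to an alkene, drawn as one step.

How high is the saddle point of this step, and what is its height measured from? What follows is electronic energy at ωB97M-V/def2-TZVP on geometries from B3LYP-D3(BJ)/def2-SVP in the gas phase wherever nothing else is named, with each barrier counted from the separated molecules. Counted that way, the calculation finds a barrier in electronic energy above the separated molecules at ωB97M-V/def2-TZVP//B3LYP-D3(BJ)/def2-SVP in the gas phase that comes to 33.2 kcal/mol. Two partners also offer a second starting point, the complex that they form. From there, the same saddle point has a barrier in electronic energy above the complex of the two partners at ωB97M-V/def2-TZVP//B3LYP-D3(BJ)/def2-SVP in the gas phase that comes to 36.2 kcal/mol. How far apart do the two starting points lie on the level used for the geometries? Counted from the complex of the two partners the barrier in electronic energy at B3LYP-D3(BJ)/def2-SVP in the gas phase is 5.0 kcal/mol higher than counted from the separated molecules. Keep basis-set superposition in mind: with a double-zeta basis, partners that sit close use each other's basis functions, so the complex and the saddle point both come out a few kcal/mol too low relative to the separated molecules.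

What do other levels give on the same structures? Keeping the structures of the saddle point and of the minima on both sides as B3LYP-D3(BJ)/def2-SVP gave them, the barrier in electronic energy above the separated molecules in the gas phase is 21.8 kcal/mol at B3LYP-D3(BJ)/def2-SVP, 21.5 kcal/mol at PBE0-D3(BJ)/def2-TZVP, 30.1 kcal/mol at ωB97X-D/def2-TZVP and 33.2 kcal/mol at ωB97M-V/def2-TZVP. Each of the other two density functionals can now be held against the level of the geometries. Set against B3LYP-D3(BJ)/def2-SVP, PBE0-D3(BJ)/def2-TZVP//B3LYP-D3(BJ)/def2-SVP moves the barrier, counted from the separated molecules, by 0.3 kcal/mol, which counts as about the same, both in electronic energy in the gas phase. In the second comparison, set against B3LYP-D3(BJ)/def2-SVP, ωB97X-D/def2-TZVP//B3LYP-D3(BJ)/def2-SVP raises the barrier, counted from the separated molecules, by 8.3 kcal/mol, both in electronic energy in the gas phase.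

Where does the step lead? The path ends with a -38.6 kcal/mol reaction energy in electronic energy between the minima at the two ends of the path at ωB97M-V/def2-TZVP//B3LYP-D3(BJ)/def2-SVP in the gas phase. The geometry level gives a -41.6 kcal/mol reaction energy in electronic energy between the minima at the two ends of the path at B3LYP-D3(BJ)/def2-SVP in the gas phase.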